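What happens when this sulfur compound meets the aryl alkyne, and how high is the barrier?

Start from the drawing, `CC(C)/[CH:5]=[S+:7]/[O-:1].N#Cc1cccc([C:2]#[CH:9])c1>>CC(C)[C@H:5]1[S:7][O:1][C:2](c2cccc(C#N)c2)=[CH:9]1`, and read off what sits on each reacting atom. On the left, C5 carries one hydrogen and an isopropyl group, and it is double-bonded to S7. S7 bears a formal positive charge and is singly bonded to O1, which bears a formal negative charge. That gives a chain of three atoms, with the isopropyl group at its carbon end and the oxygen at its other end. The second molecule has a triple bond between C2 and C9. C9 is the terminal carbon and carries one hydrogen, while C2 carries a benzene ring. That ring has a cyano group meta to the triple bond, and the group appears unchanged in the product.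

Now pair the ends. The chain offers C5 and O1, and the triple bond offers C9 and C2. The product as drawn tells you the pairing: C5 is joined to C9, the carbon with the hydrogen, and O1 is joined to C2, the carbon with the benzene ring. Two bonds form, C5-C9 and O1-C2. C5-S7 drops to a single bond, and C9-C2 drops to a double bond. Count round the product and you get a five-membered ring of C5, S7, O1, C2 and C9, with S7 bonded to O1. C5 keeps its isopropyl group and its hydrogen, and the drawing marks it as a stereocentre.

At the saddle point the reacting atoms C5, S7, O1, C2 and C9 form a ring of five atoms. How high is that pass?

Energies are electronic, at B3LYP-D3(BJ)/def2-SVP; the barrier is counted from the complex of the two partners; each number in a solvent rests on single points at the gas-phase geometries and is set against the gas phase; 0.5 kcal/mol or less counts as about the same.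

For this ring closure the calculation finds a barrier of 18.4 kcal/mol in the gas phase.

C9 keeps its hydrogen from the reactant through to the product.

Acetonitrile lowers the barrier by 0.2 kcal/mol in the conductor-like model and lowers it by 1.1 kcal/mol in SMD: the first counts as about the same as in the gas phase.

Toluene leaves the barrier unchanged to the tenth of a kcal/mol in the conductor-like model and lowers it by 1.1 kcal/mol in SMD: the first counts as about the same as in the gas phase.

Acetonitrile and toluene leave the barrier about where the other does, 0.2 kcal/mol apart, both in the conductor-like model.

Back to the drawing: O1 and S7 carry formal charges in the reactant, and neither carries one in the product.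

The charges are IAO charges.

The labelled atoms are C5, S7 and O1 of the sulfur compound and C2 and C9 of the alkyne, and at them C5-C9 and O1-C2 form, C5-S7 drops to a single bond and C9-C2 drops to a double bond.

At the transition state the labelled atoms bear 0.32 e less charge, signs aside, than at the reactant end of the path.

Of every 100 steps computed alike whose labelled atoms bear over 0.10 e less charge, signs aside, at the transition state, acetonitrile in the conductor-like model lowers the barrier in 31, leaves it about the same in 36 and raises it in 33: this step is one of the 36 with about the same barrier; in SMD acetonitrile lowers this step's barrier. B3LYP-D3(BJ)/def2-SVP puts this step's gas-phase barrier too low: on the same geometries ωB97M-V/def2-TZVP gives 26.5 kcal/mol.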